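`C[CH:9]=[N+:6]=[N-:4].COC[C:8]#[C:3]C>>COC[C:8]1=[C:3](C)[N:4]=[N:6][C@H:9]1C`

`C[CH:9]=[N+:6]=[N-:4].C[C:3]#[C:8]C(F)(F)F>>C[C@@H:9]1[N:6]=[N:4][C:3](C)=[C:8]1C(F)(F)F`

The two reactions drawn here belong to one class: read from left to right, each is a 1,3-dipolar cycloaddition of a diazo compound to an alkyne.

Both the methoxymethyl member and the trifluoromethyl member start from the same diazo compound: a chain of C9, N6 and N4, in which C9 carries a methyl group and a hydrogen, N6 bears the formal positive charge and N4 the formal negative charge. The partner in each reaction is an alkyne with the triple bond C8-C3, and C3 carries a methyl group in both. Two new bonds form, C9-C8 and N4-C3, and no drawn bond breaks. C9-N6 drops to a single bond, and C8-C3 is drawn as a double bond in the product. The one group that is changed sits on C8, an atom that gains a bond. In the methoxymethyl member, C8 carries a methylene carbon joined through oxygen to a methyl group; in the trifluoromethyl member, it carries a carbon with three fluorines. Each product is a neutral five-membered ring of C9, N6, N4, C3 and C8, with N6 and N4 joined by a double bond. C9 is its one saturated ring atom.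

Which barrier is the lower is said only for gaps over 1.0 kcal/mol; the geometries come from the gas phase for both media; the zero of both barriers is the separated molecules; the barriers are given in electronic energy, all of them at B3LYP-D3(BJ)/def2-SVP.

In the gas phase the calculation gives 9.7 kcal/mol for the methoxymethyl member and 6.1 kcal/mol for the trifluoromethyl member; the gap is 3.6 kcal/mol, and the lower barrier is the trifluoromethyl member's.

The methoxymethyl member comes to a barrier of 11.0 kcal/mol in a conductor-like polarizable continuum model of toluene, the trifluoromethyl member to one of 7.0 kcal/mol; the trifluoromethyl member's is the lower by 4.0 kcal/mol.

Between the gas phase and the conductor-like model of toluene the two barriers move by +1.3 kcal/mol (the methoxymethyl member) and +0.9 kcal/mol (the trifluoromethyl member); the gap, the trifluoromethyl member's barrier less the methoxymethyl member's, goes from -3.6 kcal/mol to -4.0 kcal/mol: a move of 0.4 kcal/mol.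

For the 326 pairs counted in this class, which 312 reactions make up, a gap moves by 0.3 kcal/mol in the median where a barrier moves by 0.9 kcal/mol (sizes alone), and by 0.7 kcal/mol or less in eight pairs of ten; where the gap is called in the gas phase, in 225 pairs, the order holds in the conductor-like model of toluene in 211, turns in none and is too close to call in 14; the count takes in this pair too.

For a further pair of this class, the estimate of the gap in the conductor-like model of toluene is the gap in the gas phase, to within 0.7 kcal/mol in eight cases of ten; against a gap's 0.3 kcal/mol, a barrier's own median move is 0.9 kcal/mol: twice as much or more; these numbers are on the change of medium alone, not on how true the continuum model is.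

For this pair the gap's move is 0.4 kcal/mol: within the 0.7 kcal/mol that covers eight cases of ten; and the order stands: the lower barrier is the trifluoromethyl member's in the gas phase and in the conductor-like model of toluene.

How often such an estimate holds was counted on some computed cases of the class; for further cases it may hold less often.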